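The forecaster could see two drawn structures, the list of bonds that change, and the name of the method. It could see no energy, no geometry and no charge. The starting molecule is `C=[C:6]=[CH:8][O:5][CH:2](C)[CH3:7]`, an ether in which O5 links the allene end C8 to the isopropyl carbon C2. The product is `C=[C:6](/[CH:8]=[O+:5]\[CH-:2]C)[CH3:7]`.

What has to happen can be read off the drawings. The methyl carbon C7 sits on C2 in the reactant and on the middle allene carbon C6 in the product. C2-C7 breaks and C7-C6 forms. O5 stays bonded to both C2 and C8 throughout. In the product as drawn, O5 carries a formal positive charge and C2 a formal negative one.

How did the forecaster get from there to a barrier? The forecaster reasoned that C2 keeps the bonding pair and that the methyl group leaves as a positively polarised fragment. It reasoned that a methyl group should migrate poorly, since it has no lone pair and no pi system to bridge the two ends. The forecaster thought that the cyclic arrangement would not allow a good linear approach. The forecaster judged that the charge-separated product, without a solvent around it, would lie high above the neutral reactant. All of this, to the forecaster, should make the barrier very large.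

What did it expect of the transition state? The forecaster argued that a transition state leading to so high a product would look like that product and would therefore be late. The forecaster pictured a flattened methyl carbon between two long partial bonds, and it expected the breaking bond to be the longer of the two.

Now the geometry of the saddle point. For the bond being made, the optimised structure has C7-C6 measuring 1.96 Å at the transition state, against C7-C6 measuring 1.52 Å at the product end of the path. The blind forecast of 2.05 Å for C7-C6 at the transition state was 0.09 Å too long, which counts as a hit.

The other bond of the methyl carbon comes next. It starts as C2-C7 measuring 1.53 Å at the reactant end of the path, and the calculation finds C2-C7 measuring 2.07 Å at the transition state. On this distance, the forecast of 2.15 Å for C2-C7 was 0.08 Å too long, which counts as a hit.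

How far have the two bonds come in terms of bonding? A word on the measures: the bond orders are of Wiberg's kind, in the IAO basis and the charges are IAO charges, at B3LYP-D3(BJ)/def2-SVP. At the saddle point there is C7-C6 with a bond order of 0.52 at the transition state and C2-C7 with a bond order of 0.49. Counted as progress, C7-C6 has made 51% of its change in bond order, and C2-C7 has made 52% of its change in bond order. The two bonds next to them also respond: the analysis shows C2-O5 with a bond order of 1.11 and C8-C6 with a bond order of 1.54. As for the course of these changes, along the path the bonds change in one stage, with a synchronicity of 0.99 at the transition state.

Where on the path does the saddle point then stand? The blind forecast that the transition state would be late does not hold: the transition state is central.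

What do the charges on the migrating carbon and its two partners look like? The methyl carbon is C7 with a charge of -0.40 e at the reactant end of the path and C7 with a charge of -0.41 e at the transition state. The carbon it leaves is C2 with a charge of 0.11 e at the reactant end of the path and C2 with a charge of 0.08 e at the transition state. The carbon it joins is C6 with a charge of -0.09 e at the reactant end of the path and C6 with a charge of -0.02 e at the transition state.

Only the energies remain. For these, what follows is electronic energy at ωB97M-V/def2-TZVP on geometries from B3LYP-D3(BJ)/def2-SVP in the gas phase wherever nothing else is named, with each barrier counted from the minimum at the reactant end of the path. The product end of the path corresponds to a reaction energy of 40.8 kcal/mol in electronic energy between the minima at the two ends of the path at ωB97M-V/def2-TZVP//B3LYP-D3(BJ)/def2-SVP in the gas phase.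

How high is the saddle point itself? The computed climb is a barrier of 74.0 kcal/mol in electronic energy above the minimum at the reactant end of the path at ωB97M-V/def2-TZVP//B3LYP-D3(BJ)/def2-SVP in the gas phase. Against that value, the blind forecast of 68.0 kcal/mol for the barrier in electronic energy above the minimum at the reactant end of the path at ωB97M-V/def2-TZVP//B3LYP-D3(BJ)/def2-SVP in the gas phase was 6.0 kcal/mol too low.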